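In the step `C/[N:4]=[C:9](\c1ccc(-c2ncco2)cc1)[N:7]=[N+:1]=[N-:5]>>C[n:4]1[c:9](-c2ccc(-c3ncco3)cc2)[n:7][n:1][n:5]1`, what is each molecule, and which bonds are new and which are gone, between which labelled atoms?

The step drawn here, read from left to right, is an azide-tetrazole ring closure.

A methyl group sits on N4, and C9 bears a benzene ring whose para carbon carries an oxazole ring, attached through the oxazole carbon that lies between its oxygen and its nitrogen. The reactant `C/[N:4]=[C:9](/[N:7]=[N+:1]=[N-:5])c1ccc(-c2ncco2)cc1` is an imidoyl azide: N4-C9 is drawn as a carbon-nitrogen double bond, and C9-N7 as a single bond that ties C9 to the azide group. That azide group is a run of three nitrogens, N7, N1 and N5, with a formal positive charge on N1 and a formal negative charge on N5. N4 and N5 are the two ends of an open chain of five atoms. The product `C[n:4]1[n:5][n:1][n:7][c:9]1-c1ccc(-c2ncco2)cc1` is a tetrazole, a five-membered ring of one carbon and four nitrogens, and it is drawn with no formal charges. One bond is new on the product side: N4-N5 forms and closes that ring. No bond between two atoms breaks in the drawing. N4 has two neighbours in the reactant and three in the product, and N5 has one neighbour in the reactant and two in the product. In a drawing of the ring with localised double bonds, N4-C9 and N7-N1 each drop to a single bond and C9-N7 rises to a double bond.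

The class is one in which one molecule becomes another; the two reaction energies told here are taken between the reactant and the product, each at its lowest located minimum, as the product side's energy less the reactant side's; the level is B3LYP-D3(BJ)/def2-SVP in the gas phase, for geometries and harmonic frequencies too. For this step the calculation gives a reaction energy of -18.2 kcal/mol in electronic energy and of -16.4 kcal/mol with zero-point energy: its correction is +1.8 kcal/mol. The correction is a change in zero-point energy, the energy that every vibration keeps even at absolute zero: as many molecules leave as entered, and what changes is how stiff the vibrations are. Over 14,077 computed steps of every class in which one molecule becomes another (up to 26 non-hydrogen atoms), the correction has a median of 0.0 kcal/mol, and four in five lie between -0.9 kcal/mol and +1.8 kcal/mol; so a step of no known class is estimated by its electronic reaction energy unchanged, with 1.8 kcal/mol as the margin. In this one class 401 steps are counted: median correction +1.0 kcal/mol, four fifths of them between +0.9 kcal/mol and +1.7 kcal/mol; this step lies over that range. With the class known, add 1.0 kcal/mol to a further step's electronic reaction energy to get the one with zero-point energy, with a margin of 0.7 kcal/mol, that range's farthest reach from its median; both margins are on the correction between the two kinds of energy, neither on the level's own error. Here the rule by the count of molecules leaves -18.2 kcal/mol as it stands, and the calculation gives -16.4 kcal/mol: a gap of 1.8 kcal/mol, inside that rule's margin of 1.8 kcal/mol. With the class known, -18.2 kcal/mol plus 1.0 kcal/mol comes to -17.2 kcal/mol, which leaves 0.8 kcal/mol to the computed -16.4 kcal/mol, outside the class's margin of 0.7 kcal/mol; here the class's rule comes nearer.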